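Drawn as `CC(C)C(=O)[N:4]=[S@:1](C)[CH2:2][C:5](C)=[CH2:7]>>CC(C)C(=O)[N:4]([CH2:7][C:5](C)=[CH2:2])[S:1]C`, the reactant has its nitrogen N4 bound to the carbonyl carbon of an isobutyryl group and joined by a double bond to the sulfur S1.

The step drawn here, read from left to right, is a [2,3] rearrangement of an allyl sulfilimine to an N-allyl sulfenamide.

What else sits on the sulfur? S1 carries a methyl group and the methylene carbon C2, and it is drawn as a stereocentre. C2 is bonded to C5, which bears a methyl group and a double bond to the methylene carbon C7.

Which bonds change? C7-N4 forms and C2-S1 breaks. C7-C5 drops to a single bond, and C5-C2 rises to a double bond. The sulfur-nitrogen bond, drawn double in the reactant, is drawn single in the product.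

What do the reacting atoms carry in the product? N4 has three single bonds: to the carbonyl carbon, to C7 and to S1. S1 has two neighbours, N4 and its methyl group, and the product is drawn with no stereocentre at sulfur.

Barriers are told in electronic energy, at B3LYP-D3(BJ)/def2-SVP; each barrier stands above the reactant at its lowest located minimum; no structure was relaxed in a solvent model: each such model acts on the gas-phase geometries as they are.

From a conductor-like polarizable continuum model of acetonitrile to the SMD (solvation model based on density) continuum model of acetonitrile this step's barrier goes from 16.2 kcal/mol to 15.8 kcal/mol: the change of model shifts the barrier by -0.4 kcal/mol.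

Looking at all 43 counted steps of this class, the median shift of the barrier is -0.7 kcal/mol; eight of ten lie between -0.8 kcal/mol and -0.4 kcal/mol; this step belongs to those counted and lies at the upper edge of that span.

When a further step of the class is taken up, the barrier in the SMD model of acetonitrile is estimated as the one in the conductor-like model of acetonitrile less 0.7 kcal/mol, the margin being 0.3 kcal/mol (so far does the span reach from its median); the margin speaks of the shift alone and leaves open whether either model is right.

On the present step 16.2 kcal/mol less 0.7 kcal/mol comes out at 15.5 kcal/mol; the barrier computed in the SMD model of acetonitrile is 15.8 kcal/mol, a distance of 0.3 kcal/mol, inside the margin; had nothing been taken off, 0.4 kcal/mol would lie between the two. On the same geometries the more reliable ωB97M-V/def2-TZVP puts this step's gas-phase barrier 11.7 kcal/mol higher than B3LYP-D3(BJ)/def2-SVP does.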